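`O(c1c2nnn(-c3ccc(S(=O)(=O)C)cc3)c2[n:4]cn1)C1CCN(CC1)C(OC(C)(C)C)=O.[CH2:6]([Br:1])c1ccc(cc1)F`

N4-C6 has to form and C6-Br1 has to break in `O(c1c2nnn(-c3ccc(S(=O)(=O)C)cc3)c2[n:4]cn1)C1CCN(CC1)C(OC(C)(C)C)=O.[CH2:6]([Br:1])c1ccc(cc1)F>>n1nc2c(n1-c1ccc(cc1)S(=O)(=O)C)[n+:4](cnc2OC1CCN(C(OC(C)(C)C)=O)CC1)[CH2:6]c1ccc(cc1)F.[Br-:1]`. As drawn, the step is an SN2 attack on an alkyl halide by the ring nitrogen of a pyridine-type heteroarene. N4 is a ring nitrogen of the substrate, and C6 is the methylene carbon that bears Br1 in the fluorobenzyl bromide. On the left stand two neutral molecules; on the right stand a cation with a formal positive charge on N4 and a bromide anion. How high is the saddle point between these two sides? What does that height become when the kind of energy changes, and what when the zero of the count changes?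

For what comes next, numbers mean gas-phase electronic energy, counted from the separate molecules, save where noted. Both geometries and energies were produced by a neural network potential named OrbMol v2. For this step the calculation returns a barrier that comes to 25.3 kcal/mol above the separate molecules, in electronic energy. The barrier comes from one starting conformer.

Beside the bare electronic energy stands free energy, with its low modes treated after Grimme. In that treatment each vibration's entropy lies between that of a harmonic oscillator and that of a free rotor, the closer to the rotor the softer the vibration, while zero-point energy and enthalpy stay harmonic. On the scale of free energy (298 K and 1 atm, low modes after Grimme), the barrier counted from the separate molecules lies 14.2 kcal/mol above its value in electronic energy. The step then carries a barrier that comes to 39.5 kcal/mol above the isolated molecules, in free energy.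

Now the zero of the count. For two partners it can lie in two places. The second place gives a barrier that comes to 37.1 kcal/mol above the complex of the two partners, in electronic energy. The electronic barrier is 11.8 kcal/mol higher from the complex of the two partners than from the isolated molecules. In free energy the same zero gives a barrier that comes to 36.1 kcal/mol above the two partners' complex, in free energy. The potential was built to copy ωB97M-V/def2-TZVPD.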